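In `FC(F)(F)[C:8]([CH:9]=[CH2:1])=[O:2].C1C[CH:5]=[CH:7]1>>FC(F)(F)[C:8]1=[CH:9][CH2:1][C@@H:7]2CC[C@@H:5]2[O:2]1`, a trifluoromethyl group sits on the carbonyl carbon C8, and C8 is flanked by the carbonyl oxygen O2 and by the vinyl carbon C9. The first molecule, `[CH2:1]=[CH:9][C:8](=[O:2])C(F)(F)F`, is a ketone whose vinyl group consists of C9, with one hydrogen, double-bonded to the methylene end C1. Its partner, `[CH:5]1=[CH:7]CC1`, is cyclobutene, a ring of four carbons whose double bond joins C5 and C7, each with one hydrogen. The step drawn here, read from left to right, is a hetero-Diels-Alder reaction of a heterodiene with an alkene.

The methylene end C1 meets C7, and C1-C7 forms. At the other end of the chain, O2 meets C5, and O2-C5 forms. Within the ketone, C1-C9 drops to a single bond, C8-O2 drops to a single bond, and C9-C8 rises to a double bond. In the cyclobutene, C7-C5 drops to a single bond. At the saddle point the reacting atoms form a ring of six atoms, and the shape is endo: the rest of the ring that holds C7 and C5 points towards the diene's two inner carbons, C9 and C8. The product, `FC(F)(F)[C:8]1=[CH:9][CH2:1][C@@H:7]2CC[C@@H:5]2[O:2]1`, has a new oxygen-containing ring of six atoms fused to the four-membered ring. In it, C1 is a methylene group, C7 bears C1 and one hydrogen, C5 bears O2 and one hydrogen, and C8 bears the trifluoromethyl group.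

The two barriers are taken from the separated molecules; one level serves throughout, B3LYP-D3(BJ)/def2-SVP, for geometries and harmonic frequencies too; free energies are for ideal gases at 1 atm each, 298.15 K; in this class two molecules meet at the saddle point. A Gibbs free energy of activation adds to the electronic barrier the changes in zero-point energy, thermal enthalpy and, times minus the temperature, entropy. This step's barrier goes from 8.5 kcal/mol in electronic energy to 23.1 kcal/mol in free energy: by +14.6 kcal/mol. At the saddle point the two partners travel and tumble as one body; the free motion that is lost shows in the entropy term, +13.9 kcal/mol by itself. In the 153 steps counted for this class the median correction is +14.6 kcal/mol, four in five from +13.8 kcal/mol to +15.5 kcal/mol; this step's correction lies inside that range. With only the electronic barrier of a further step in hand: add 14.6 kcal/mol, keep 0.9 kcal/mol as margin; at least four of five counted steps lay inside. Here: 8.5 kcal/mol plus 14.6 kcal/mol makes 23.1 kcal/mol, against 23.1 kcal/mol computed: 0.0 kcal/mol apart, inside the margin.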